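Question: how high is the barrier for `O=[C:8]1[CH2:3][C@H:1](c2ccc(Br)cc2)[O:9]1` to lose carbon dioxide, and which numbers can stand for that barrier?

C1 bears one hydrogen and a bromophenyl ring, and it is bonded to the ring oxygen O9. C3 is a methylene group next to C1, and C8 is the carbonyl carbon between C3 and O9. The lactone ring of the drawn molecule has four atoms. Bonds C3-C8 and C1-O9 break, C3-C1 rises to a double bond, and O9-C8 rises to a double bond. The products are `O=C=O` and `C=Cc1ccc(Br)cc1`.

The forecaster reasoned that positive charge would build on C1 as C1-O9 stretched. The forecaster reasoned that the aryl group on C1 should stabilize that charge and lower the barrier noticeably. The forecaster argued that forming carbon dioxide and a conjugated styrene should make the electronic reaction energy clearly negative.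

A convention comes first: unless something else is named, an energy here is an electronic energy at ωB97M-V/def2-TZVP on geometries from B3LYP-D3(BJ)/def2-SVP in the gas phase, and a barrier is counted from the reactant at its lowest located minimum. On that footing the calculation gives a 39.2 kcal/mol barrier in electronic energy above the reactant at its lowest located minimum at ωB97M-V/def2-TZVP//B3LYP-D3(BJ)/def2-SVP in the gas phase. As for the height of that climb, the blind forecast of 31.0 kcal/mol for the barrier in electronic energy above the reactant at its lowest located minimum at ωB97M-V/def2-TZVP//B3LYP-D3(BJ)/def2-SVP in the gas phase lies 8.2 kcal/mol under the calculated value. The balance of the whole step is a -10.0 kcal/mol reaction energy in electronic energy between the separate, relaxed molecules of the two sides at ωB97M-V/def2-TZVP//B3LYP-D3(BJ)/def2-SVP in the gas phase. The blind forecast of -15.0 kcal/mol for the reaction energy in electronic energy between the separate, relaxed molecules of the two sides at ωB97M-V/def2-TZVP//B3LYP-D3(BJ)/def2-SVP in the gas phase lies 5.0 kcal/mol under the calculated value.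

The same saddle point can now be read in other kinds of energy. The first correction brings in zero-point energy, and the calculation then has a 36.8 kcal/mol barrier in electronic energy with zero-point energy above the reactant at its lowest located minimum at ωB97M-V/def2-TZVP//B3LYP-D3(BJ)/def2-SVP in the gas phase. The enthalpy scale places the saddle point at a 37.1 kcal/mol barrier in enthalpy above the reactant at its lowest located minimum at ωB97M-V/def2-TZVP//B3LYP-D3(BJ)/def2-SVP in the gas phase. Free energy comes next, and the harmonic treatment at one atmosphere's standard state yields a 36.3 kcal/mol barrier in free energy (harmonic, 1 atm) above the reactant at its lowest located minimum at ωB97M-V/def2-TZVP//B3LYP-D3(BJ)/def2-SVP in the gas phase.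

The treatment of low modes after Grimme gives each vibration an entropy between that of a harmonic oscillator and that of a free rotor, closer to the rotor the softer the vibration, while zero-point energy and enthalpy stay harmonic. With that treatment the calculation reports a 36.5 kcal/mol barrier in free energy (low modes after Grimme, 1 atm) above the reactant at its lowest located minimum at ωB97M-V/def2-TZVP//B3LYP-D3(BJ)/def2-SVP in the gas phase.

The last choice is the standard state. On the molar scale the low-mode treatment yields a 36.5 kcal/mol barrier in free energy (low modes after Grimme, 1 M) above the reactant at its lowest located minimum at ωB97M-V/def2-TZVP//B3LYP-D3(BJ)/def2-SVP in the gas phase, and the harmonic treatment yields a 36.3 kcal/mol barrier in free energy (harmonic, 1 M) above the reactant at its lowest located minimum at ωB97M-V/def2-TZVP//B3LYP-D3(BJ)/def2-SVP in the gas phase.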